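Start with the carbon that carries the substituents: one ring carbon of the starting material bears both a methyl group and an acetal carbon, the carbon between the two oxygens of a five-membered dioxolane ring. The step as drawn is `C[C@:1]1(C2OCCO2)[CH:3]=[CH:7][CH2:5]1>>C/[C:1](C1OCCO1)=[CH:3]\[CH:7]=[CH2:5]`. The step drawn here, read from left to right, is an electrocyclic ring opening of a cyclobutene.

The four-membered ring of the reactant is made up of C1, C3, C7 and C5. C1 is the substituted carbon, with four different partners: the methyl group, the acetal carbon, C3 and C5. It is drawn with a defined configuration. C3 and C7 are the two alkene carbons of the ring, joined by a double bond, and each carries one hydrogen. C5 is a methylene carbon, joined by single bonds to C1 and C7. The acetal ring stands on C1 through its carbon, and neither of its oxygens is bonded to a labelled atom. None of the bonds of that ring appears among those that change, and the same is true of the methyl group.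

C1-C5 breaks, and it is the one bond lost in the step. C1-C3 rises to a double bond, C7-C5 rises to a double bond, and C3-C7 drops to a single bond. The product is an open-chain diene that keeps the acetal ring. C1 is now an alkene carbon and has lost its stereocentre, and C5 is a terminal methylene. The C1-C3 double bond is drawn with a set geometry, the methyl group on the same side as C7 and the acetal ring on the side of the hydrogen on C3.

On geometries from B3LYP-D3(BJ)/def2-SVP throughout: electronic energies in the gas phase, with barriers from the reactant at its lowest located minimum. 39.6 kcal/mol at B3LYP-D3(BJ)/def2-SVP, 37.7 kcal/mol at B3LYP-D3(BJ)/def2-TZVP: this step's barrier moves by -1.9 kcal/mol between the two. In its class, 208 steps computed alike, the same change comes to -2.1 kcal/mol in the median and to between -2.4 kcal/mol and -1.6 kcal/mol in eight of ten: this step lies inside that span. A next step of this class computed alike: its barrier at B3LYP-D3(BJ)/def2-SVP plus the class's median, give or take 0.5 kcal/mol, is what to expect at B3LYP-D3(BJ)/def2-TZVP: it held in eight of ten or more of these steps. This step's own sum, 37.5 kcal/mol, misses its barrier at B3LYP-D3(BJ)/def2-TZVP by 0.2 kcal/mol: within the allowance.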